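Student: What happens when a methyl radical meets this ring system?

Tutor: How high is the barrier to joining the methyl carbon to the five-membered ring? Let us read the drawing before any energy comes in. Here is the step: `n1c(scc1-[c:5]1[cH:2]n(c2ncccc21)C)-c1cn(c2c1cc(cc2)OC)CCOC.[CH3:4]>>c12ccc(OC)cc1c(cn2CCOC)-c1nc(cs1)[C:5]1c2cccnc2N(C)[C@@H:2]1[CH3:4]`.

The step is an attack of a small carbon radical at a ring carbon of a five-membered aromatic ring.

The labels mark three carbons. C4 is the carbon of the methyl radical. C2 carries one hydrogen and is bonded to the nitrogen that bears a methyl group. C5, its neighbour in the ring, carries the thiazole ring. One bond forms, C2-C4. C5-C2 becomes single. In the product, C2 holds its hydrogen and the new methyl group, and C5 is the carbon drawn as the radical centre.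

Two questions come from this drawing. How far apart are C2 and C4 in the transition structure? And what length does the ring bond C5-C2 have there?

The calculation returns C2-C4 measuring 2.28 Å at the saddle, against a C2-C4 distance of 1.53 Å at the end of the path. Across the three structures, the ring bond shows C5-C2 at 1.37 Å at the start of the path, a C5-C2 distance of 1.40 Å at the transition state and a C5-C2 distance of 1.51 Å at the path's product end.

Now for the energy: counting starts at the isolated molecules, in gas-phase free energy (298 K, 1 atm, low modes after Grimme). Behind the coordinates and energies stands the neural network potential OrbMol v2.

The addition of C4 to C2 faces a barrier of 15.0 kcal/mol. And where does the step come out? The calculation places it at a reaction energy that comes to -19.6 kcal/mol between the isolated, relaxed molecules of both sides. The path was traced from one initial conformer. The potential aims to copy ωB97M-V with def2-TZVPD. A shift fitted to DFT on similar steps raised the energy of the separated reactants by four tenths of a kcal/mol.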